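The bonds to be made and broken can be read off `Clc1cccc([C:10](/[CH:1]=[CH:5]\[CH:3]=[CH2:6])=[CH:9]/[CH:11]=[CH2:4])c1>>Clc1cccc([C:10]2=[CH:1]/[CH:5]=[CH:3]\[CH2:6][CH2:4]/[CH:11]=[CH:9]\2)c1`. The bond to be made is C6-C4, which joins the two methylene ends of the open chain. C6-C3, C5-C1, C10-C9 and C11-C4 each drop to a single bond, while C3-C5, C1-C10 and C9-C11 each rise to a double bond. The eight chain carbons C6, C3, C5, C1, C10, C9, C11 and C4 end up as a ring of eight, and C10 carries the chlorophenyl group on both sides of the arrow. The step drawn here, read from left to right, is an 8 pi electrocyclic ring closure of an octatetraene. The barrier is counted from the lowest conformer of the tetraene; the reactant end of the computed path is a coiled form of the chain that lies above that conformer, so a height counted from that end is smaller and is not the barrier of the reaction.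

The saddle point and the minima on both sides were optimised at B3LYP-D3(BJ)/def2-SVP; every other level treated in this discussion is a single point on those geometries. Two questions are open. How high does the saddle point stand above the tetraene, and how much energy separates the ring from the chain? And by how much do those two numbers differ from one level to the next?

Unless something else is named, an energy here is an electronic energy at B3LYP-D3(BJ)/def2-SVP in the gas phase and a barrier is counted from the reactant at its lowest located minimum. For the saddle point the calculation arrives at a 12.6 kcal/mol barrier at B3LYP-D3(BJ)/def2-SVP in the gas phase, in electronic energy, above the reactant at its lowest located minimum. The ring product, set against the chain, comes out with a -14.2 kcal/mol reaction energy at B3LYP-D3(BJ)/def2-SVP in the gas phase, in electronic energy, between the reactant and the product, each at its lowest located minimum.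

The single points come next, one level after another. The first keeps the basis set of the geometry and removes the dispersion term. Its saddle point carries a 14.7 kcal/mol barrier at B3LYP/def2-SVP//B3LYP-D3(BJ)/def2-SVP in the gas phase, in electronic energy, above the reactant at its lowest located minimum. For the ring product it gives a -12.9 kcal/mol reaction energy at B3LYP/def2-SVP//B3LYP-D3(BJ)/def2-SVP in the gas phase, in electronic energy, between the reactant and the product, each at its lowest located minimum. At B3LYP-D3(BJ)/def2-SVP, in electronic energy, the D3(BJ) dispersion term lowers the barrier, counted from the reactant at its lowest located minimum, by 2.1 kcal/mol.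

The next level changes the basis set and again carries no dispersion term. Its saddle point carries a 14.2 kcal/mol barrier at B3LYP/6-31G(d)//B3LYP-D3(BJ)/def2-SVP in the gas phase, in electronic energy, above the reactant at its lowest located minimum. The step as a whole has a -12.7 kcal/mol reaction energy at B3LYP/6-31G(d)//B3LYP-D3(BJ)/def2-SVP in the gas phase, in electronic energy, between the reactant and the product, each at its lowest located minimum. Set against B3LYP-D3(BJ)/def2-SVP, B3LYP/6-31G(d)//B3LYP-D3(BJ)/def2-SVP raises the barrier, counted from the reactant at its lowest located minimum, by 1.6 kcal/mol; both barriers are in electronic energy in the gas phase.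

With that basis set held, a different functional comes in. The saddle point now carries a 14.2 kcal/mol barrier at M06-2X/6-31G(d)//B3LYP-D3(BJ)/def2-SVP in the gas phase, in electronic energy, above the reactant at its lowest located minimum. The step as a whole has a -18.4 kcal/mol reaction energy at M06-2X/6-31G(d)//B3LYP-D3(BJ)/def2-SVP in the gas phase, in electronic energy, between the reactant and the product, each at its lowest located minimum. Set against B3LYP-D3(BJ)/def2-SVP, M06-2X/6-31G(d)//B3LYP-D3(BJ)/def2-SVP raises the barrier, counted from the reactant at its lowest located minimum, by 1.6 kcal/mol; both barriers are in electronic energy in the gas phase.

The basis set of the geometry then returns, with another functional and a dispersion term. For the saddle point the calculation now has an 11.6 kcal/mol barrier at PBE0-D3(BJ)/def2-SVP//B3LYP-D3(BJ)/def2-SVP in the gas phase, in electronic energy, above the reactant at its lowest located minimum. The ring product comes out with a -19.9 kcal/mol reaction energy at PBE0-D3(BJ)/def2-SVP//B3LYP-D3(BJ)/def2-SVP in the gas phase, in electronic energy, between the reactant and the product, each at its lowest located minimum. Set against B3LYP-D3(BJ)/def2-SVP, PBE0-D3(BJ)/def2-SVP//B3LYP-D3(BJ)/def2-SVP moves the barrier, counted from the reactant at its lowest located minimum, by 1.0 kcal/mol: the two values count as about the same; both barriers are in electronic energy in the gas phase.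

The final level of the series has a basis set and a functional of its own. Its saddle point carries a 15.7 kcal/mol barrier at ωB97X-D/6-311+G(d,p)//B3LYP-D3(BJ)/def2-SVP in the gas phase, in electronic energy, above the reactant at its lowest located minimum. The ring product comes out with a -16.8 kcal/mol reaction energy at ωB97X-D/6-311+G(d,p)//B3LYP-D3(BJ)/def2-SVP in the gas phase, in electronic energy, between the reactant and the product, each at its lowest located minimum. Set against B3LYP-D3(BJ)/def2-SVP, ωB97X-D/6-311+G(d,p)//B3LYP-D3(BJ)/def2-SVP raises the barrier, counted from the reactant at its lowest located minimum, by 3.1 kcal/mol; both barriers are in electronic energy in the gas phase.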